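I start with what is drawn. The diene is `[CH2:1]=[CH:5]/[CH:4]=[CH:3]/Cl`: four carbons in a chain, chlorine on the end carbon C3, an unsubstituted methylene end at C1. The other molecule is `O=C1CC[CH:2]=[C:9]1Br`: a five-membered ring with a carbonyl group. C9 sits next to that carbonyl and carries the bromine. C2 is the other alkene carbon and carries a hydrogen.

Now the bonds. C1-C9 forms and C3-C2 forms. C5-C4 rises to a double bond. C1-C5, C4-C3 and C9-C2 each drop to a single bond. The reacting atoms form a ring of six at the transition state, and its shape is exo. The product is `O=C1CC[C@H]2[C@H](Cl)C=CC[C@@]12Br`.

How high is the climb? The forecaster reasoned that the carbonyl group pulls electron density out of the ring alkene and makes it a workable partner for the diene. It thought that the chlorine changes the electronics only mildly. The forecaster expected a cost at C9, where the bromine would press on the new bond to C1. The barrier should therefore lie somewhat above that of the unsubstituted parent pair. For the reaction energy, the forecaster reasoned that trading two pi bonds for two sigma bonds should release much energy. It thought that the packed carbon bearing bromine and the allylic chlorine beside the ring fusion would take back part of that gain.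

I fix the convention: barriers are counted from the separated molecules; unless something else is named they are given in electronic energy, in the gas phase, at ωB97M-V/def2-TZVP//B3LYP-D3(BJ)/def2-SVP. For this saddle point the calculation gives a barrier of 21.5 kcal/mol in electronic energy above the separated molecules at ωB97M-V/def2-TZVP//B3LYP-D3(BJ)/def2-SVP in the gas phase. On the height of the climb, the blind forecast of 22.0 kcal/mol for the barrier in electronic energy above the separated molecules at ωB97M-V/def2-TZVP//B3LYP-D3(BJ)/def2-SVP in the gas phase was 0.5 kcal/mol too high, which counts as a hit. The product side comes out with a -44.5 kcal/mol reaction energy in electronic energy between the separate, relaxed molecules of the two sides at ωB97M-V/def2-TZVP//B3LYP-D3(BJ)/def2-SVP in the gas phase. The blind forecast of -33.0 kcal/mol for the reaction energy in electronic energy between the separate, relaxed molecules of the two sides at ωB97M-V/def2-TZVP//B3LYP-D3(BJ)/def2-SVP in the gas phase was 11.5 kcal/mol too high.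

Next I move the starting point of the count. The two partners form a complex, and from there I find a barrier of 24.5 kcal/mol in electronic energy above the complex of the two partners at ωB97M-V/def2-TZVP//B3LYP-D3(BJ)/def2-SVP in the gas phase. At the level of the geometry, counted from the complex of the two partners the barrier in electronic energy at B3LYP-D3(BJ)/def2-SVP in the gas phase is 4.8 kcal/mol higher than counted from the separated molecules. The depth of the complex is no sharp number here: in a double-zeta basis close partners borrow each other's basis functions, and that lowers both the complex and the transition state by a few kcal/mol against the separated molecules.

Then I change the level on fixed geometries: keeping the structures of the saddle point and of the minima on both sides as B3LYP-D3(BJ)/def2-SVP gave them, the barrier in electronic energy above the separated molecules in the gas phase is 15.0 kcal/mol at B3LYP-D3(BJ)/def2-SVP, 28.5 kcal/mol at B3LYP/6-31G(d), 18.0 kcal/mol at M06-2X/6-31G(d), 24.1 kcal/mol at ωB97X-D/def2-TZVP and 21.5 kcal/mol at ωB97M-V/def2-TZVP. Against the geometry's own level, going from B3LYP-D3(BJ)/def2-SVP to B3LYP/6-31G(d)//B3LYP-D3(BJ)/def2-SVP, in electronic energy in the gas phase, raises the barrier, counted from the separated molecules, by 13.5 kcal/mol. Likewise, going from B3LYP-D3(BJ)/def2-SVP to ωB97X-D/def2-TZVP//B3LYP-D3(BJ)/def2-SVP, in electronic energy in the gas phase, raises the barrier, counted from the separated molecules, by 9.1 kcal/mol.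

The medium comes at the end. For acetonitrile, going from the gas phase to the SMD (solvation model based on density) continuum model of acetonitrile at B3LYP-D3(BJ)/def2-SVP, in electronic energy, moves the barrier, counted from the separated molecules, by 0.5 kcal/mol, which counts as about the same. For toluene, going from the gas phase to a conductor-like polarizable continuum model of toluene at B3LYP-D3(BJ)/def2-SVP, in electronic energy, moves the barrier, counted from the separated molecules, by 0.3 kcal/mol, which counts as about the same.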